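What can be trusted before any calculation? Only the drawing. The reaction as drawn is `C=C[N:8]=[CH2:5].C=[C:4](C)[C:2]#N>>C=C[N:8]([CH2:5][C:2]#N)[C:4](=C)C`. On the left, N8 carries a vinyl group and is joined by a double bond to C5, a methylene end. In the partner, C4 carries a methyl group, a terminal methylene through a double bond, and the cyano group through C2. On the right, N8 holds the vinyl group, C5 and C4 by single bonds. C4 keeps its methyl group and its terminal methylene, and C5 now carries the cyano group. So the drawing asks for this: C4-N8 forms, C2-C5 forms, C4-C2 breaks, and C5-N8 drops to a single bond. Two bonds form and one breaks, and the reacting atoms C2, C4, C5 and N8 make a ring of four atoms in the transition state.

What should a sceptic ask of this list? A drawing gives the bonds that change, and it gives no order among them, no height and no place for the transition state. Those have to be reasoned out, and then tested.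

The forecaster reasoned that the lone pair of the imine nitrogen N8 would open the event by attacking C4. The forecaster mistakenly assumed that C4 was the electron-poor site because of the cyano group, which in fact makes the terminal methylene the electrophilic end of that alkene. C5 should then gain iminium character and should accept C2 as that carbon loosened from C4. The forecaster expected C4-N8 to lead, with C4-C2 and C2-C5 to change in a second phase. It reasoned that a free cyanide could not really detach, and that the path would stay on one transition state in two stages. The forecaster pictured that transition state as central. The forecaster argued that charge separation and a leaving group forced to bridge two carbons would raise the cost, and that the vinyl nitrogen and the electron-poor alkene would lower it somewhat.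

Each of these ideas needs a number, and every number needs its terms. Energies are given in electronic energy at B3LYP-D3(BJ)/def2-SVP in the gas phase, unless something else is named, and a barrier is counted from the complex of the two partners. Bond orders are Wiberg bond orders in the IAO basis.

Where, then, does the top of the climb lie? The transition state comes at 41% of the stretch of the path in which the bonds change. What has to be inspected there is the state of C2-C5, C4-N8 and C4-C2. 41% into the stretch of the path in which the bonds change, the electronic energy at B3LYP-D3(BJ)/def2-SVP in the gas phase stands at 63.7 kcal/mol above the complex of the two partners; C2-C5 is 2.76 Å long (bond order 0.06), C4-N8 is 1.48 Å long (0.91), C4-C2 is 2.02 Å long (0.44).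

How high is that climb when stated as a barrier? The climb comes out as a 63.7 kcal/mol barrier in electronic energy above the complex of the two partners at B3LYP-D3(BJ)/def2-SVP in the gas phase. Beside it stands a 65.3 kcal/mol barrier in electronic energy above the complex of the two partners at ωB97M-V/def2-TZVP//B3LYP-D3(BJ)/def2-SVP in the gas phase. The blind forecast of 38.0 kcal/mol for the barrier in electronic energy above the complex of the two partners at B3LYP-D3(BJ)/def2-SVP in the gas phase was 25.7 kcal/mol too low.

Next, how does the saddle point sit among the bond changes? The blind forecast that the transition state would be central holds: judged by how far the bond changes have come, the transition state is central. Which bonds stand where at that point? C4-N8 is further along than C4-C2 at the transition state, and at the transition state, C2-C5 is less advanced than C4-C2.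

What about the sequence over the whole stretch? Each bond can be timed along it. C4-N8 reaches half of its change at 13% of the stretch of the path in which the bonds change; C4-C2 reaches half of its change at 38% of that stretch; C2-C5 reaches half of its change at 79% of that stretch. The blind forecast that C4-N8 would change before C4-C2 along the path holds: along the path C4-N8 changes before C4-C2.

That leaves the overall shape of the path. The forecast that the path would run in two stages holds: the path runs in two stages through a single transition state, with no minimum between them.

What does C2-C5 look like at the next point worth stopping at? 74% into the stretch of the path in which the bonds change, the electronic energy at B3LYP-D3(BJ)/def2-SVP in the gas phase stands at 47.6 kcal/mol above the complex of the two partners; C2-C5 is 2.44 Å long (bond order 0.43), C4-N8 is 1.45 Å long (0.95), C4-C2 is 2.88 Å long (0.01). At 74% of that stretch the path is not yet at its end: the energy there lies 65.7 kcal/mol above the minimum at the product end of the path. The step shows a -18.1 kcal/mol reaction energy in electronic energy between the minima at the two ends of the path at B3LYP-D3(BJ)/def2-SVP in the gas phase.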